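`C[C:5](=[O:3])[SiH2:4]C1CC1`

As drawn, the carbonyl carbon C5 of the reactant stands between a methyl group and the silicon atom Si4, with O3 as its carbonyl oxygen: `C[C:5](=[O:3])[SiH2:4]C1CC1>>C[C:5][O:3][SiH2:4]C1CC1`. The step drawn here, read from left to right, is a 1,2-shift of silicon from carbon to oxygen in an acylsilane. The atom Si4 carries two hydrogens and a cyclopropyl group. That group is a three-membered carbon ring, attached through one ring carbon. Silicon passes from C5 to O3: the bond Si4-C5 breaks and the new bond Si4-O3 forms. C5-O3 drops to a single bond. In the product, O3 is bonded to both C5 and Si4. C5 has two bonds as drawn, one to the methyl carbon and one to O3, and bears no hydrogen. That two-bonded carbon is a carbene centre. Both structures are neutral as drawn. Every barrier here is an electronic energy at B3LYP-D3(BJ)/def2-SVP; barriers are heights above the reactant at its lowest located minimum; no structure was relaxed in a solvent model: each such model acts on the gas-phase geometries as they are. For this step the calculation gives a barrier of 35.6 kcal/mol in the gas phase and of 36.1 kcal/mol in a conductor-like polarizable continuum model of acetonitrile: the change of medium shifts the barrier by +0.5 kcal/mol. In the class as counted, 105 steps, the barrier shifts by a median of +1.0 kcal/mol, in eight of ten steps by +0.2 kcal/mol to +1.7 kcal/mol; this step, itself counted, lies within that span. If a further step of this class is in question, add 1.0 kcal/mol to its barrier in the gas phase to estimate the one in the conductor-like model of acetonitrile, plus or minus 0.8 kcal/mol (so far does the span reach from its median); the margin speaks of the shift alone and leaves open whether the continuum model is right; at 0.8 kcal/mol the margin is over half of the median's 1.0 kcal/mol: the rule says which way the barrier shifts rather than how far. This step's barrier by the rule is 35.6 kcal/mol plus 1.0 kcal/mol, which is 36.6 kcal/mol; the calculation in the conductor-like model of acetonitrile gives 36.1 kcal/mol, and that leaves 0.5 kcal/mol, inside the margin; with nothing added the gap would be the same, 0.5 kcal/mol. This step's gas-phase barrier is better taken from ωB97M-V/def2-TZVP, which on the same geometries gives 27.9 kcal/mol.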